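`FC(F)[CH2:8][OH:5].COc1ccccc1[C:4](C(F)(F)F)=[O:7]`

Draw the two partners side by side and start with what sits on the reacting atoms. In the alcohol, C8 carries a difluoromethyl group, O5, H8 and one further hydrogen, and O5 carries H5. In the ketone, C4 is double-bonded to O7 and carries a trifluoromethyl group and a benzene ring. That ring has a methoxy group on the carbon next to the one holding C4.

The full change, with labels on the reacting atoms, is `FC(F)[CH2:8][OH:5].COc1ccccc1[C:4](C(F)(F)F)=[O:7]>>FC(F)[CH:8]=[O:5].COc1ccccc1[C@H:4](C(F)(F)F)[OH:7]`.

The step drawn here, read from left to right, is an uncatalysed transfer of two hydrogens from an alcohol to a carbonyl group.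

Reading the two sides against each other, H8 starts on C8 and ends on C4, while H5 starts on O5 and ends on O7. So H8-C4 and H5-O7 are new bonds, and H8-C8 and O5-H5 break. C8-O5 rises to a double bond and C4-O7 drops to a single bond. In the drawn product, C4 holds the former H8, O7, the ring and the trifluoromethyl group, and C8 is left as an aldehyde carbon.

For the numbers ahead, by bond order is meant the Wiberg bond order in the IAO basis, by charge the IAO charge. On energies, unless something else is named, barriers are counted from the complex of the two partners and given in electronic energy, in the gas phase, at B3LYP-D3(BJ)/def2-SVP.

The atoms to watch are H8 and H5, each with the atom it starts on and the atom it ends on. In the calculation, 3% into the stretch of the path in which the bonds change, the electronic energy at B3LYP-D3(BJ)/def2-SVP in the gas phase stands at 12.4 kcal/mol above the complex of the two partners; H8-C4 is 1.92 Å long (bond order 0.05), H5-O7 is 1.69 Å long (0.09), H8-C8 is 1.10 Å long (0.88), O5-H5 is 0.98 Å long (0.77).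

Where does the transition state lie? The transition state is reached at 51% of the stretch of the path in which the bonds change.

How high is it? The calculation gives a 30.6 kcal/mol barrier at B3LYP-D3(BJ)/def2-SVP in the gas phase, in electronic energy, above the complex of the two partners. Beside it stands a 36.9 kcal/mol barrier at ωB97M-V/def2-TZVP//B3LYP-D3(BJ)/def2-SVP in the gas phase, in electronic energy, above the complex of the two partners.

How far has each of the four bonds come at that point? At the transition state, H8-C4, H5-O7, H8-C8 and O5-H5 are about equally far along.

Do the bonds change together or one after the other? Along the path H5-O7 and H8-C4 change together, and along the path O5-H5 and H8-C8 change together. Along the path the bonds change in one stage.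

Now turn again to H8 and H5, this time past the transition state, and read the same four bonds. 95% into the stretch of the path in which the bonds change, the electronic energy at B3LYP-D3(BJ)/def2-SVP in the gas phase stands at 14.6 kcal/mol above the complex of the two partners; H8-C4 is 1.11 Å long (bond order 0.84), H5-O7 is 0.98 Å long (0.77), H8-C8 is 1.80 Å long (0.07), O5-H5 is 1.71 Å long (0.09).

The point at 95% of that stretch is not the path's end: its energy stands 11.2 kcal/mol above the minimum at the product end of the path. Computed for the whole step is a reaction energy of 3.4 kcal/mol at B3LYP-D3(BJ)/def2-SVP in the gas phase, in electronic energy, between the minima at the two ends of the path.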